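How close do the two reacting carbons come at the transition state of this step, and what does that cost you in energy? Here is the step as drawn: `c1(ccc(O[C:6](Cc2ccc(C(C)(C)C)cc2)C)cc1)C(C)C.[CH:8](C#N)=[CH2:9]>>CC(C)(c1ccc(C[C@:6](C)([CH2:9][CH:8]C#N)Oc2ccc(cc2)C(C)C)cc1)C`. As drawn, the step is an attack of a carbon radical on an alkene that bears an acceptor group.

Look at the left side: you see the substrate, with its radical centre at C6, and the acrylonitrile. What has to form? One new bond, C6-C9. What has to break? No bond on the drawing breaks, but C9-C8 becomes single.

Now the neighbours. C6 carries a methyl group, a methylene group leading to the tert-butylphenyl ring, and an oxygen joined to the isopropylphenyl ring. C9 is the methylene end of the alkene, and C8 carries the cyano group. On the right side, the radical centre sits on C8, beside the cyano group.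

Two questions stand open. How long is C6-C9 at the saddle point? And how much has C9-C8 changed there? Take the alkene on the left: the reactant shows C9-C8 at 1.33 Å at the reactant end. The saddle point shows a C6-C9 distance of 2.34 Å in the transition structure, with C9-C8 of length 1.35 Å at the saddle point. Set the right side beside it, and the product shows C6-C9 at 1.55 Å at the product end of the path, with C9-C8 measuring 1.49 Å at the path's end.

What about the energy? Here, counting starts at the partners' complex, with gas-phase electronic energy. Geometries and energies are those of a neural network potential named OrbMol v2. How high is the climb? The step faces a barrier that comes to 1.5 kcal/mol. And where does the step finish? For the whole step, you get a reaction energy of -25.7 kcal/mol between the minima at either end. The start is one located arrangement of the partners, in one conformer, which need not be the lowest. The potential imitates ωB97M-V in def2-TZVPD.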